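Both reactants can be read as drawn. Propene, `C[CH:5]=[CH2:1]`, has a methylene end, C1, and an inner alkene carbon, C5, which bears the methyl group. The second reactant, `[H]/N=C(\N)[CH:6]=O`, is an aldehyde in which the carbonyl carbon C6 carries the hydrogen H6 and, beside it, the carbon of an amidine group; the labelling of the second channel, `[H]/N=[C:2](\N)[CH:6]=O`, calls that amidine carbon C2.

The fork lies at C6. In channel 1, `C[CH:5]=[CH2:1].[H]/N=C(\N)[CH:6]=O>>[H]/N=C(\N)[C:6](=O)[CH2:1][CH2:5]C`, C1-C6 forms, C5-H6 forms and C6-H6 breaks, which gives the ketone `[H]/N=C(\N)C(=O)CCC`. In channel 2, `[H]/N=[C:2](\N)[CH:6]=O.C[CH:5]=[CH2:1]>>[H]/N=[C:2](\N)[CH:5](C)[CH2:1][CH:6]=O`, C1-C6 forms again, but here C5-C2 forms and C2-C6 breaks, and the amidine group stands on C5 in the aldehyde `[H]/N=[C:2](\N)[CH:5](C)[CH2:1][CH:6]=O`. In either channel the reacting atoms form a ring of four atoms at the transition state, and the alkene bond between C1 and C5 drops to a single bond.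

The forecaster reasoned that a migrating hydrogen could bridge C6 and C5 at once without any directional penalty. It reasoned that a migrating carbon would bridge two centres much less well, so that its partial bonds would be weaker. The forecaster thought that the bond between C2 and C6 would also be harder to break than C6-H6. The forecaster expected that channel 1 would have the lower barrier, with a wide gap to the other.

For the energies, barriers are counted from the separate reactants, each as the data set optimised it on its own; unless something else is named they are given in electronic energy, in the gas phase, at B3LYP-D3/TZVP. The energies are the RGD1 data set's own, at B3LYP-D3/TZVP; the set assigned each saddle point to its reaction with a trained classifier and reports no path followed from any of them at a DFT level; bond orders and charges are ours, at B3LYP-D3(BJ)/def2-SVP on the data set's geometries. As to which of the two channels lies below the other, the blind forecast that channel 1 would have the lower barrier holds: the barrier in electronic energy at B3LYP-D3/TZVP in the gas phase (above the separate reactants, each as the data set optimised it on its own) on channel 2, 52.3 kcal/mol, is higher than that on channel 1, 44.2 kcal/mol. On the size of the separation, the blind forecast of 20.0 kcal/mol for the gap by which channel 1 would lie below the other, both barriers taken in electronic energy at B3LYP-D3/TZVP in the gas phase (above the separate reactants, each as the data set optimised it on its own), came out 11.9 kcal/mol too large.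

The geometry of each saddle point comes next. The optimised structure of the hydrogen shift has 1.69 Å for C5-H6 and 1.69 Å for C1-C6 and 1.20 Å for C6-H6 at the transition state of channel 1. Where the amidine group is handed over, the calculation finds 2.28 Å for C5-C2 and 1.62 Å for C1-C6 and 1.88 Å for C2-C6 at the transition state of channel 2.

Distances alone do not tell what share of its change a bond has made; by bond order is meant the Wiberg bond order in the IAO basis, at B3LYP-D3(BJ)/def2-SVP on the data set's geometries. For the hydrogen shift, C1-C6 has made 71% of its change in bond order at the transition state of channel 1, while C5-H6 has made 21% of its change in bond order and C6-H6 has made 27% of its change in bond order. Within this four-membered ring, at the transition state of channel 1, C1-C6 is further along than C5-H6, and C1-C6 is further along than C6-H6 at the transition state of channel 1. By these shares the transition state of channel 1 is early.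

For the amidine shift, C1-C6 has made 78% of its change in bond order at the transition state of channel 2, C2-C6 has made 45% of its change in bond order and C5-C2 has made 25% of its change in bond order. Among its three bonds, at the transition state of channel 2, C1-C6 is further along than C2-C6, and at the transition state of channel 2, C5-C2 is less advanced than C2-C6. By the same criterion the transition state of channel 2 is central.

For the verdict on the barriers, channel 1 has the lower barrier of the two channels told here, and the barrier in electronic energy at B3LYP-D3/TZVP in the gas phase (above the separate reactants, each as the data set optimised it on its own) of channel 2 lies 8.1 kcal/mol above that of channel 1. On the product side, the reaction energy in electronic energy at B3LYP-D3/TZVP in the gas phase (between the molecules of the two sides, each as the data set optimised it on its own) on channel 1, -26.4 kcal/mol, is lower than that on channel 2, -23.4 kcal/mol.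

The bond that both channels share allows a direct comparison. In length, C1-C6 at the transition state of channel 1, 1.69 Å, is longer than that bond at the transition state of channel 2, 1.62 Å. In bond order, the share of its change in bond order that C1-C6 has made at the transition state of channel 2, 78%, is larger than that at the transition state of channel 1, 71%. How does the C1-C6 distance at the transition state go with the barrier in this pair? In this pair the lower barrier in electronic energy at B3LYP-D3/TZVP in the gas phase goes with the longer C1-C6 distance at the transition state.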